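`[H]/N=[C:7](/CC(=C)[C:5](=O)[CH3:1])[NH2:9]`

C5 carries a doubly bonded oxygen and the methyl group C1. C7 carries an imine nitrogen with its hydrogen and the amino group N9. Between C5 and C7 lies a bridge of two carbons: a methylene carbon next to C7, then a carbon that bears a terminal methylene group and is bonded to C5.

The step as drawn is `[H]/N=[C:7](/CC(=C)[C:5](=O)[CH3:1])[NH2:9]>>[H]/N=[C:7](/CC(=C)[C:5](=O)[NH2:9])[CH3:1]`. The methyl and amino groups trade places: C1-C7 and C5-N9 form, while C1-C5 and C7-N9 break. C5 ends up with the amino group beside its oxygen, and C7 ends up with the methyl group beside its imine nitrogen. The atoms C1, C5, N9 and C7 make up the ring of four atoms at the transition state.

The forecaster reasoned that the lone pair on N9 would let the amino group attack the carbonyl carbon C5 while it was still attached to C7. The forecaster argued that the methyl group would need a costly three-centre bridge between C5 and C7. It reasoned that this bridge would come only once C5 had lost its carbonyl character. The forecaster concluded that C5-N9 would form first and that C1-C5 would break only after this stage. The path would then run in two stages through its single transition state. The forecaster expected the saddle point to sit late because the difficult methyl shift would govern the summit. The forecaster judged that the methyl shift would get little electronic help and that this would fix the height of the barrier.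

From here on, unless something else is named, an energy here is an electronic energy at B3LYP-D3(BJ)/def2-SVP in the gas phase, and a barrier is counted from the minimum at the reactant end of the path. Throughout, the bond orders are of Wiberg's kind, in the IAO basis.

For C5 and N9, the calculation finds that at 26% of the stretch of the path in which the bonds change the electronic energy at B3LYP-D3(BJ)/def2-SVP in the gas phase is 54.6 kcal/mol above the minimum at the reactant end of the path, with C1-C7 at 2.59 Å (bond order 0.02), C5-N9 at 1.79 Å (0.45), C1-C5 at 1.87 Å (0.75), C7-N9 at 1.45 Å (0.96).

Do C5-N9 and C1-C5 change one after the other? The blind forecast that C5-N9 would change before C1-C5 along the path does not hold: along the path C5-N9 and C1-C5 change together.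

As for the overall shape, the forecast that the path would run in two stages does not hold: the path has a single stage. Turning to the two breaking bonds, along the path C7-N9 lags behind C1-C5.

Where does the transition state lie? The transition state comes at 58% of the stretch of the path in which the bonds change. The blind forecast that the transition state would be late does not hold: the four forming and breaking bonds have made 53% of their change in bond order at the transition state, on average: by that measure (under 40% early, over 60% late) it is central; where it lies on the way, in per cent of the stretch, is another measure.

How high is the summit? The calculation arrives at a barrier of 83.1 kcal/mol in electronic energy above the minimum at the reactant end of the path at ωB97M-V/def2-TZVP//B3LYP-D3(BJ)/def2-SVP in the gas phase. Beside it stands a barrier of 79.5 kcal/mol in electronic energy above the minimum at the reactant end of the path at B3LYP-D3(BJ)/def2-SVP in the gas phase. The blind forecast of 60.0 kcal/mol for the barrier in electronic energy above the minimum at the reactant end of the path at B3LYP-D3(BJ)/def2-SVP in the gas phase lies 19.5 kcal/mol under the calculated value.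

Then look at C1-C7 and C7-N9, for which the optimised path has this: at 75% of the stretch of the path in which the bonds change the electronic energy at B3LYP-D3(BJ)/def2-SVP in the gas phase is 65.8 kcal/mol above the minimum at the reactant end of the path, with C1-C7 at 1.82 Å (bond order 0.79), C5-N9 at 1.48 Å (0.90), C1-C5 at 2.60 Å (0.02), C7-N9 at 1.71 Å (0.51). At 75% of that stretch the path is not yet at its end: the energy there lies 76.6 kcal/mol above the minimum at the product end of the path. The step as a whole shows a reaction energy in electronic energy between the minima at the two ends of the path at B3LYP-D3(BJ)/def2-SVP in the gas phase that comes to -10.8 kcal/mol.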